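Read from the structures, the reactant `C/[N:4]=[C:6](\C)[CH-:7][N+:2]#[C:5]C(F)(F)F` carries a methyl group on N4, a second methyl group on C6, one hydrogen on C7 and a trifluoromethyl group on C5, while N2 bears no substituent. The product is `C[n:4]1[c:6](C)[cH:7][n:2][c:5]1C(F)(F)F`. As drawn, from left to right, this step is a ring closure of a C-imidoyl nitrile ylide to an imidazole.

The reactant is an open chain whose backbone runs through N4, C6, C7, N2 and C5 in that order. N4 and C6 are joined by a double bond, C6 and C7 by a single bond, and N2 and C5 by a triple bond. The formal negative charge stands on C7 and the formal positive charge on N2, on adjacent atoms, and the molecule as a whole is neutral. The link between these two charged atoms is a single bond on both sides of the equation.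

The ends of the backbone are N4 and C5, and these are the atoms that have to meet. C5-N4 forms, and it is the one new bond of the step; as drawn, no bond breaks, no substituent moves and no hydrogen shifts. The remaining changes are changes of bond order, read here from the alternating form of the product. C6-N4 drops to a single bond. C5-N2 drops from a triple to a double bond. C7-C6 rises to a double bond.

What is new in the product is a five-membered ring, closed by C5-N4, in which N4 bears its methyl group and two ring bonds, and in which both formal charges have disappeared.

Both barriers count from the reactant at its lowest located minimum, at B3LYP-D3(BJ)/def2-SVP, with geometries and harmonic frequencies of that level, as an ideal gas at 298.15 K and 1 atm; in this class one molecule passes through the saddle point. A Gibbs free energy of activation adds to the electronic barrier the changes in zero-point energy, thermal enthalpy and, times minus the temperature, entropy. In electronic energy 3.0 kcal/mol, in free energy 3.8 kcal/mol: this reaction's correction comes to +0.8 kcal/mol. One molecule keeps its translation and nearly all its rotation: the entropy term alone comes to +1.4 kcal/mol. In the 43 reactions counted for this class the median correction is +0.7 kcal/mol, four in five from +0.2 kcal/mol to +1.1 kcal/mol; here it lies inside that range. Adding 0.7 kcal/mol to the electronic barrier of each of these reactions gave the one in free energy to within 0.5 kcal/mol in at least four cases in five: the margin to keep. 3.0 kcal/mol plus 0.7 kcal/mol makes 3.7 kcal/mol; computed: 3.8 kcal/mol; the gap, 0.1 kcal/mol, lies inside the margin.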